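You need two changes in `CC(=O)OC[SiH2:3][C:4](C)=[O:1]>>CC(=O)OC[SiH2:3][O:1][C:4]C`: Si3-O1 has to form and Si3-C4 has to break. The step drawn here, read from left to right, is a 1,2-shift of silicon from carbon to oxygen in an acylsilane. What stands on the left, then? It is an acetyl group on silicon, drawn as `CC(=O)OC[SiH2:3][C:4](C)=[O:1]`: C4 carries a methyl group and a double bond to O1. Si3 holds two hydrogens and a methylene carbon, whose oxygen belongs to an acetate ester group. And on the right? There you have a neutral carbene, `C[C:4][O:1][SiH2:3]COC(C)=O`: O1 now bridges Si3 and C4, and C4-O1 drops to a single bond. What is C4 left with? Two bonds as drawn, one to O1 and one to its methyl group, and no hydrogen. The two structures are isomers, one molecule on each side.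

For both reaction energies the reactant side's energy is taken off the product side's: a difference between the reactant and the product, each at its lowest located minimum; geometries, harmonic frequencies and energies are all computed at B3LYP-D3(BJ)/def2-SVP in the gas phase; the class is one in which one molecule becomes another. This step's reaction energy is 30.3 kcal/mol in electronic energy and 29.9 kcal/mol with zero-point energy: a correction of -0.4 kcal/mol. Zero-point energy is what vibrations hold even at absolute zero; as many molecules leave as entered, and what changes is how stiff the vibrations are. Leaving the class aside and counting all 14,077 computed steps in which one molecule becomes another, none larger than 26 non-hydrogen atoms, the middle one of the corrections is 0.0 kcal/mol; four in five stay between -0.9 kcal/mol and +1.8 kcal/mol; for any such step of a class not counted here the electronic reaction energy stands as the estimate; margin 1.8 kcal/mol. For the 105 steps counted in this class alone the correction has a median of -0.7 kcal/mol and spans -0.9 kcal/mol to -0.3 kcal/mol in four cases of five; this step lies inside that range. With the class known, take 0.7 kcal/mol off a further step's electronic reaction energy to get the one with zero-point energy, with a margin of 0.4 kcal/mol, that range's farthest reach from its median; such a margin covers the correction alone and says nothing of how accurate either reaction energy is. On this step the coarser rule adds nothing: 30.3 kcal/mol against 29.9 kcal/mol computed, 0.4 kcal/mol apart, inside the coarser rule's margin of 1.8 kcal/mol. With the class's median instead, 30.3 kcal/mol less 0.7 kcal/mol makes 29.6 kcal/mol, 0.3 kcal/mol away from the computed 29.9 kcal/mol, inside the class's margin of 0.4 kcal/mol; of the two the class's rule lands nearer.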